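`C[C:6]#[C:9]C.C1CC([S:4][OH:7])C1>>C/[CH:6]=[C:9](\C)[S@:4](C1CCC1)=[O:7]`

`C[C:6]#[C:9]C.Fc1c(F)c(F)c([S:4][OH:7])c(F)c1F>>C/[CH:6]=[C:9](\C)[S@:4](c1c(F)c(F)c(F)c(F)c1F)=[O:7]`

The pair shown is made of two reactions of a single class: from left to right as drawn, a syn addition of a sulfenic acid to an alkyne over five centres, giving the vinyl sulfoxide each time.

One thing differs between the two structures: the group on S4. In the cyclobutyl member, S4 is bonded to a carbon of a saturated four-membered carbon ring. In the pentafluorophenyl member, S4 is bonded to a carbon of a six-membered benzene ring whose other five carbons each carry a fluorine.

Left-hand side, both members: two separate molecules. One is the alkyne, with a triple bond C6-C9 and a methyl group on each of C6 and C9. The other is the sulfenic acid, where S4 holds the group and O7, and O7 holds H7.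

Right-hand side, both members: one molecule, the vinyl sulfoxide. New on that side are C6-H7 and C9-S4; gone is O7-H7. C6-C9 is drawn as a double bond there, with the two methyl groups cis across it and H7 and S4 cis as well. O7 is drawn doubly bonded to S4 and carries no hydrogen.

On each side the changed group sits on S4 itself, an atom that has one of the new bonds. On the left the group is one bond away from O7. On the right it is one bond away from both O7 and C9.

One definition serves both members: right-hand side less left-hand side, taken between the separate, relaxed molecules of the two sides; the structures of reactants and products were optimised once, at B3LYP-D3(BJ)/def2-SVP, and both levels use them; what is compared throughout is the electronic reaction energy in the gas phase; two reaction energies within 1.0 kcal/mol of each other are too close to call; otherwise the more negative one is named as the lower.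

The cyclobutyl member has a reaction energy of -15.9 kcal/mol at B3LYP/def2-SVP, the pentafluorophenyl member one of -10.7 kcal/mol: the cyclobutyl member is lower in reaction energy by 5.2 kcal/mol.

At B3LYP-D3(BJ)/def2-SVP, -24.3 kcal/mol is computed as the reaction energy of the cyclobutyl member, -19.3 kcal/mol as that of the pentafluorophenyl member; the two differ by 5.0 kcal/mol, with the cyclobutyl member the lower.

Run the pentafluorophenyl member's reaction forwards and the cyclobutyl member's backwards, on paper: the energy of that exchange is the pentafluorophenyl member's reaction energy less the cyclobutyl member's.

On going from B3LYP/def2-SVP to B3LYP-D3(BJ)/def2-SVP the reaction energy of the cyclobutyl member shifts by -8.4 kcal/mol, the one of the pentafluorophenyl member by -8.6 kcal/mol; with its sign, the difference is +5.2 kcal/mol before and +5.0 kcal/mol after the change, 0.2 kcal/mol apart.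

The count for this class covers 217 pairs built from 172 reactions: the median shift of a reaction energy is 6.9 kcal/mol in size, the median change of a difference 0.4 kcal/mol; eight in ten differences change by 0.9 kcal/mol or less; a lower member can be named at B3LYP/def2-SVP in 141 pairs: at B3LYP-D3(BJ)/def2-SVP the same member is lower in 129, the other in none, and the call is too close in 12; this pair is part of that count.

On a further pair from this class, no correction is applied: the difference at B3LYP/def2-SVP is taken over at B3LYP-D3(BJ)/def2-SVP, and eight times out of ten that misses by 0.9 kcal/mol or less; of the 141 ranked pairs the ranking survives in 129; for a single reaction energy the median shift is 6.9 kcal/mol, two times the difference's 0.4 kcal/mol or more; what is measured is the change of level, not the error of either level.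

This pair: a change of 0.2 kcal/mol in the difference, within the 0.9 kcal/mol that covers eight pairs in ten; the ranking is the same both times: the cyclobutyl member lies lower at B3LYP/def2-SVP and at B3LYP-D3(BJ)/def2-SVP.

How often such an estimate holds was counted on some computed cases of the class; for further cases it may hold less often.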